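Let me start where the forecaster started. It could see the structures and the bonds that change. It could see no number of the calculation. I take that same seat first and look only at the drawing.

Here is the step: `C[Si](C)(C)C/[CH:7]=[CH:9]/[CH:5]=[CH2:4].N#C[C:3]#[CH:8]>>C[Si](C)(C)C[C@@H:7]1[CH:9]=[CH:5][CH2:4][CH:8]=[C:3]1C#N`. The step drawn here, read from left to right, is a Diels-Alder reaction with an alkyne as the dienophile. Partner A is `[CH2:4]=[CH:5]/[CH:9]=[CH:7]/C[Si](C)(C)C`, which bears C4, C5, C7 and C9, and partner B is `[CH:8]#[C:3]C#N`, which bears C3 and C8.

I read the drawing slowly. Two bonds form: C4-C8 and C7-C3. They close a six-membered ring of C3, C8, C4, C5, C9 and C7. C5-C9 rises to a double bond. C4-C5 drops to a single bond, and C9-C7 drops to a single bond. C8-C3 is drawn triple in partner B and double in the product. The cyano group sits on C3. The silicon-bearing methylene sits on C7. That is all the drawing gives me.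

Now I follow the forecaster's thinking. The forecaster reasoned that the cyano group on C3 would pull electron density out of the alkyne and lower its empty orbital. The forecaster reasoned that the silicon-bearing methylene would raise the filled orbital of partner A and, probably mistakenly, that it would make C7 the nucleophilic end; such a donor usually gives that role to the far end of the diene, C4. The forecaster concluded that C7 should pair with C3. The forecaster expected C7-C3 to be the more advanced bond and C4-C8 to trail it. Both forming bonds should be long, with C7-C3 the shorter of the two. The forecaster reasoned that the cyano group would largely make up for the tighter orbitals of an alkyne. The forecaster judged the step to be strongly exothermic, so the transition state should be early. From these lines the forecaster guessed one figure for the barrier and one for each forming bond.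

I stop retelling there and turn to the calculation. First the ground rules: the level is ωB97M-V/def2-TZVP//B3LYP-D3(BJ)/def2-SVP in the gas phase, the energies are given in electronic energy and a barrier is counted from the separated molecules, unless something else is named.

I begin with the saddle point itself, which has a single imaginary frequency of 396i cm-1. I take the new bonds one at a time. The optimised structure has a C4-C8 distance of 2.05 Å at the transition state. The forecast of 2.35 Å for C4-C8 proved 0.30 Å too long. The same structure carries a C7-C3 distance of 2.76 Å. The forecast of 2.20 Å for C7-C3 proved 0.56 Å too short. For scale, the finished ring has a C4-C8 distance of 1.50 Å at the product end of the path and a C7-C3 distance of 1.52 Å.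

Distances are one measure. Bond orders are another, and I want both. The charges are IAO charges and the bond orders are of Wiberg's kind, in the IAO basis, at B3LYP-D3(BJ)/def2-SVP. The new bonds stand at C4-C8 with a bond order of 0.42 at the transition state and C7-C3 with a bond order of 0.14. Around the ring the structure has C5-C9 with a bond order of 1.32, C4-C5 with a bond order of 1.47 and C9-C7 with a bond order of 1.57. The old alkyne unit has C8-C3 with a bond order of 2.35.

How far have the new bonds come? C4-C8 has covered 40% of the way to its product bond order. C7-C3 has covered 14% of the way to its product bond order. On average the two forming bonds stand at 27% of their change in bond order. The blind forecast that the transition state would be early holds: the transition state is early.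

What does the imaginary mode stretch? Of the stretching of the two forming bonds in the imaginary mode, C4-C8 makes up 89%. Of the stretching of the two forming bonds in the imaginary mode, C7-C3 makes up 11%. The same saddle point has a synchronicity of 0.51 at the transition state.

I move on to the frontier orbitals. The calculation places the HOMO of partner A at -5.9 eV at B3LYP-D3(BJ)/def2-SVP. Across from it stands the LUMO of partner B at -1.7 eV at B3LYP-D3(BJ)/def2-SVP. The gap from the HOMO of partner B to the LUMO of partner A at B3LYP-D3(BJ)/def2-SVP, 7.9 eV, is larger than the gap from the HOMO of partner A to the LUMO of partner B at B3LYP-D3(BJ)/def2-SVP, 4.2 eV.

What does it cost to reach this shape? The 13.7 kcal/mol of electronic energy to distort partner A, the 10.3 kcal/mol of electronic energy to distort partner B and the electronic interaction energy of -15.2 kcal/mol between them add up to the barrier of 8.8 kcal/mol in electronic energy above the separated molecules at B3LYP-D3(BJ)/def2-SVP in the gas phase.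

Now the whole step, from one side of the arrow to the other. Here I find a -65.7 kcal/mol reaction energy in electronic energy between the separate, relaxed molecules of the two sides at ωB97M-V/def2-TZVP//B3LYP-D3(BJ)/def2-SVP in the gas phase.

The barrier comes at the end of my list. Keeping the structures of the saddle point and of the minima on both sides as B3LYP-D3(BJ)/def2-SVP gave them, the barrier in electronic energy above the separated molecules in the gas phase is 8.8 kcal/mol at B3LYP-D3(BJ)/def2-SVP, 15.2 kcal/mol at M06-2X/6-311+G(d,p), 16.2 kcal/mol at M06-2X/def2-TZVP, 15.5 kcal/mol at ωB97X-D/6-311+G(d,p) and 17.1 kcal/mol at ωB97M-V/def2-TZVP. The blind forecast of 22.0 kcal/mol for the barrier in electronic energy above the separated molecules at ωB97M-V/def2-TZVP//B3LYP-D3(BJ)/def2-SVP in the gas phase proved 4.9 kcal/mol too high.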